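The forecaster reasoned from `C1CC1[N+:6](=[CH2:9])[O-:8].COC[C:1]#[C:4]C>>COC[C:1]1=[C:4](C)[CH2:9][N:6](C2CC2)[O:8]1` that the unsubstituted carbon C9 would be the more nucleophilic end of the dipole, which was a mistake, since in a nitrone that end is the oxygen. As drawn, from left to right, this step is a 1,3-dipolar cycloaddition of a nitrone to an alkyne. Partner A is `[CH2:9]=[N+:6]([O-:8])C1CC1`, which bears N6, O8 and C9, and partner B is `C[C:4]#[C:1]COC`, which bears C1 and C4. What do the drawn structures settle by themselves? Two bonds must form, C9-C4 and O8-C1. They close a five-membered ring of C1, C4, C9, N6 and O8 in the product, where C1 and C4 are joined by a double bond and the C9-N6 double bond has become single. A methoxymethyl group stands on C1, a methyl group on C4 and a cyclopropyl group on N6. What do the drawings leave open? Three things: the height of the barrier, the lengths of the forming bonds at the transition state, and the look of that transition state.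

The forecaster judged that the methyl and methoxymethyl groups would have a weak and similar influence on the alkyne. It reasoned that the triple bond would be neither activated nor strongly polarised. The forecaster concluded that such an alkyne would be a sluggish partner. The forecaster expected the oxygen end of the dipole to close more reluctantly than the carbon end. It reasoned that O8 would stay at a longer distance from C1 than C9 from C4. The forecaster argued that a strongly exergonic step should have no late transition state. The forecaster concluded that the transition state would be central.

What must be fixed before any energy can be judged? The convention comes first: the level is ωB97M-V/def2-TZVP//B3LYP-D3(BJ)/def2-SVP in the gas phase, the energies are given in free energy (harmonic, 1 atm) and a barrier is counted from the complex of the two partners, unless something else is named. Where do the frontier orbitals lie? Partner A has the HOMO of partner A at -6.1 eV at B3LYP-D3(BJ)/def2-SVP and the LUMO of partner A at -0.7 eV at B3LYP-D3(BJ)/def2-SVP. Partner B has the HOMO of partner B at -7.0 eV at B3LYP-D3(BJ)/def2-SVP and the LUMO of partner B at 0.8 eV at B3LYP-D3(BJ)/def2-SVP. Which pairing stands closer? The gap from the HOMO of partner A to the LUMO of partner B at B3LYP-D3(BJ)/def2-SVP, 7.0 eV, is larger than the gap from the HOMO of partner B to the LUMO of partner A at B3LYP-D3(BJ)/def2-SVP, 6.2 eV. What does it cost to reshape the two molecules for the encounter? The electronic distortion energy of partner A at B3LYP-D3(BJ)/def2-SVP in the gas phase, 13.2 kcal/mol, is larger than that of partner B, 11.4 kcal/mol. What comes back once the reshaped partners meet? The calculation finds an electronic interaction energy of -15.2 kcal/mol between the two distorted partners at the transition state at B3LYP-D3(BJ)/def2-SVP in the gas phase.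

Now the height of the climb. First comes a barrier of 9.3 kcal/mol in electronic energy above the separated molecules at B3LYP-D3(BJ)/def2-SVP in the gas phase. The figure that the question needs is a barrier of 22.5 kcal/mol in free energy (harmonic, 1 atm) above the complex of the two partners at ωB97M-V/def2-TZVP//B3LYP-D3(BJ)/def2-SVP in the gas phase. The blind forecast of 22.0 kcal/mol for the barrier in free energy (harmonic, 1 atm) above the complex of the two partners at ωB97M-V/def2-TZVP//B3LYP-D3(BJ)/def2-SVP in the gas phase was 0.5 kcal/mol too low, which counts as a hit. And where does the path end? It closes with a reaction energy that comes to -35.0 kcal/mol in free energy (harmonic, 1 atm) between the minima at the two ends of the path at ωB97M-V/def2-TZVP//B3LYP-D3(BJ)/def2-SVP in the gas phase. How many stages does it take? Along the path the bonds change in one stage.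

How close do the reacting atoms stand at the saddle point? At the carbon end the optimised structure has a C9-C4 distance of 2.12 Å at the transition state. The forecast of 2.20 Å for C9-C4 was 0.08 Å too long, which counts as a hit. At the oxygen end it has an O8-C1 distance of 2.17 Å. The forecast of 2.35 Å for O8-C1 was 0.18 Å too long. A distance needs a yardstick, and the finished ring supplies a C9-C4 distance of 1.51 Å at the product end of the path and an O8-C1 distance of 1.37 Å.

One question remains, and it needs a definition. By bond order is meant the Wiberg bond order in the IAO basis, by charge the IAO charge, at B3LYP-D3(BJ)/def2-SVP. What do the new bonds amount to at the saddle point? The computed structure has a bond order of 0.38 for C9-C4 at the transition state and a bond order of 0.29 for O8-C1. What do the bonds of the two molecules still carry there? The answer lies in a bond order of 1.37 for C9-N6, a bond order of 1.23 for N6-O8 and a bond order of 2.41 for C4-C1. How much of the road has each new bond covered? C9-C4 has covered 38% of the way to its product bond order, and O8-C1 has covered 28% of the way to its product bond order. On average the two forming bonds stand at 33% of their change in bond order, with a synchronicity of 0.85 at the transition state. The blind forecast that the transition state would be central does not hold: this is an early transition state.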